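`C/[CH:6]=[S+:2]/[O-:1].FC(F)(F)[C:3]#[CH:5]>>C[C@H:6]1[S:2][O:1][CH:5]=[C:3]1C(F)(F)F`

`C/[CH:6]=[S+:2]/[O-:1].CC(C)(C)[C:3]#[CH:5]>>CC(C)(C)[C:3]1=[CH:5][O:1][S:2][C@@H:6]1C`

One class holds both reactions shown: taken from left to right as drawn, either one is a 1,3-dipolar cycloaddition of a sulfine (a thiocarbonyl oxide) to an alkyne.

One group separates the two drawings: C3 of the alkyne carries a trifluoromethyl group in the trifluoromethyl member and a tert-butyl group in the tert-butyl member. On the left-hand side of each member stand two separate molecules. One is the sulfine: C6, which bears a methyl group, is double-bonded to S2, and S2 carries O1, with a positive formal charge drawn on S2 and a negative one on O1. The other is the alkyne, with C3 triple-bonded to C5 and a hydrogen on C5. On the right-hand side of each member stands one molecule, a five-membered ring running C6, S2, O1, C5, C3 and back to C6. Two bonds are new there, C6-C3 and O1-C5. C6-S2 drops to a single bond, C3-C5 drops to a double bond, and both formal charges are gone. No pair of bonded atoms comes apart. The changed group sits directly on C3, an atom whose bonds change, on both sides: on the left at one end of the triple bond, on the right on a ring carbon bonded to C6 and double-bonded to C5.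

A reaction energy is, for both members, the difference between the separate, relaxed molecules of the two sides, left-hand side subtracted from right-hand side; two reaction energies within 1.0 kcal/mol of each other are too close to call; otherwise the more negative one is named as the lower; what is compared throughout is the electronic reaction energy at B3LYP-D3(BJ)/def2-SVP; reactants and products keep their gas-phase structures, and the solvent model is applied to these in a single-point calculation.

In the gas phase, -73.2 kcal/mol is computed as the reaction energy of the trifluoromethyl member, -60.9 kcal/mol as that of the tert-butyl member: the trifluoromethyl member is lower in reaction energy by 12.3 kcal/mol.

Taken in a conductor-like polarizable continuum model of acetonitrile, the reaction energy is -68.6 kcal/mol in the trifluoromethyl member's case and -56.2 kcal/mol in the tert-butyl member's: the trifluoromethyl member is lower in reaction energy by 12.4 kcal/mol.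

The difference, the tert-butyl member's reaction energy less the trifluoromethyl member's, is itself a reaction energy: that of a formal exchange, the tert-butyl member's reaction run forwards and the trifluoromethyl member's run backwards.

Between the gas phase and the conductor-like model of acetonitrile the shifts in reaction energy are +4.6 kcal/mol for the trifluoromethyl member, +4.7 kcal/mol for the tert-butyl member; that takes the difference from +12.3 kcal/mol to +12.4 kcal/mol: a change of 0.1 kcal/mol.

In this class, where 566 pairs of 461 reactions are counted, 0.5 kcal/mol is the median size of a difference's change, 4.7 kcal/mol that of a reaction energy's shift; in eight pairs out of ten the change is 1.0 kcal/mol or less; 435 pairs can be ranked in the gas phase, and in the conductor-like model of acetonitrile the ranking is unchanged in 411, reversed in 1 and lost, as too close, in 23; this pair is part of that count.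

For a pair of the class that was not counted, take the difference as it stands in the gas phase and use that value in the conductor-like model of acetonitrile: eight pairs out of ten stay within 1.0 kcal/mol; the lower member stays the lower in 411 of 435 pairs that can be ranked; single reaction energies are shifted at least twice as much, 4.7 kcal/mol against 0.5 kcal/mol in the median; what is measured is the change of medium, not the error of the continuum model.

This pair: a change of 0.1 kcal/mol in the difference, within the 1.0 kcal/mol that covers eight pairs in ten; in the gas phase as in the conductor-like model of acetonitrile, the lower reaction energy belongs to the trifluoromethyl member.

How often such an estimate holds was counted on some computed cases of the class; for further cases it may hold less often.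

The def2-SVP basis is too small for the bonds of oxidised sulfur. The gas-phase reaction energies are better taken from ωB97M-V/def2-TZVP, which on the same geometries gives -59.7 kcal/mol for the trifluoromethyl member and -48.0 kcal/mol for the tert-butyl member.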